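`CC[C:7](/C=[CH:3]\[C:9](=O)[NH2:4])=[O:6]`

At the saddle point of this step a ring of six reacting atoms, C7, C3, C9, N4, H4 and O6, carries all the bond changes of the reaction `CC[C:7](/C=[CH:3]\[C:9](=O)[NH2:4])=[O:6]>>CC[C:7]1([OH:6])C=[CH:3]1.O=[C:9]=[NH:4]`. The class of this step gathers steps that start from one molecule, drawn from a public data set and recomputed at one level, in each of which, as here, a carbon-carbon bond forms, a hydrogen-oxygen bond forms, a carbon-carbon bond breaks, a hydrogen-nitrogen bond breaks, a carbon-nitrogen single bond becomes a double bond and a carbon-oxygen double bond becomes a single bond. The sorting looks at the changing bonds and at which of them share an atom, at nothing beyond in the molecule; the members hold up to 10 non-hydrogen atoms. The reactant is an open chain in which a ketone and a primary amide stand cis on a carbon-carbon double bond. C7 is the ketone carbon: it bears O6 as its carbonyl oxygen, an ethyl group and the unlabelled alkene carbon. C3 is the other alkene carbon, with one hydrogen and a bond to C9. C9 is the amide carbon, which carries a carbonyl oxygen and N4. N4 bears two hydrogens, and H4 is one of them. In the step, C7-C3 forms between the ketone carbon and the alkene carbon at the far end of the double bond. C9-C3 breaks, which detaches the amide carbon from the chain together with its oxygen and N4. N4-H4 breaks and O6-H4 forms, which places H4 on the ketone oxygen. C9-N4 rises to a double bond, and C7-O6 drops to a single bond. The larger product is a cyclopropenol: C7, C3 and the unlabelled carbon make up a new three-membered ring, and C7 now bears a hydroxyl group. The smaller product is isocyanic acid, in which C9 bears double bonds to N4 and to its oxygen. The two barriers told here count from the minimum at the reactant end of the path; in this class one molecule passes through the saddle point; all at B3LYP-D3(BJ)/def2-SVP, geometries and harmonic frequencies too, as an ideal gas at 298.15 K and 1 atm. From electronic to Gibbs free energy a barrier adds three changes: zero-point energy, thermal enthalpy, and entropy times minus the temperature. This step's barrier goes from 89.9 kcal/mol in electronic energy to 85.1 kcal/mol in free energy: by -4.8 kcal/mol. 53 of this class's steps give a median correction of -2.5 kcal/mol; their middle four fifths span -3.8 kcal/mol to -1.2 kcal/mol; the step told here lies under that range. With 2.5 kcal/mol taken off, the electronic barrier met the barrier in free energy within 1.3 kcal/mol in at least four of five counted steps; the same serves for a further step of the class. 89.9 kcal/mol less 2.5 kcal/mol leaves 87.4 kcal/mol; computed: 85.1 kcal/mol; the gap, 2.3 kcal/mol, lies outside the margin.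

How often such an estimate holds was counted on some computed cases of the class; for further cases it may hold less often.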